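`C[CH:7]([OH:9])[CH:2](O)[C:4](N)=O`

Which bonds change in this step of a single molecule, and what barrier does the step carry? The bond C4-O9 has to be made, and the bonds C2-C4 and C7-O9 have to be broken, in `C[CH:7]([OH:9])[CH:2](O)[C:4](N)=O>>C/[CH:7]=[CH:2]/O.N[C:4](=O)[OH:9]`. A carbon-oxygen bond forms, a carbon-carbon bond breaks, a carbon-oxygen bond breaks and a carbon-carbon single bond becomes a double bond: this step and the other members of its class, steps that start from one molecule, taken from two public data sets and computed anew, share this pattern of bonds. Membership goes by the changing bonds and by which of them share an atom, not by what else the molecule bears; the largest member has 10 non-hydrogen atoms. The reactant `C[CH:7]([OH:9])[CH:2](O)[C:4](N)=O` is a primary amide built on a chain of four carbons, with a hydroxyl group on each of the two carbons nearest to the amide carbon. C7 carries the methyl group, a hydrogen and the hydroxyl group of O9. C2 carries the second hydroxyl group and a hydrogen, and it stands between C7 and C4. C4 is the amide carbon, with its carbonyl oxygen and its amino group. O9 and C4 are linked in the reactant through C7 and C2. At the saddle point the reacting atoms C2, C4, O9 and C7 form a ring of four atoms. Two molecules result. The first, `C/[CH:7]=[CH:2]/O`, is an enol: C2-C7 rises to a double bond, with the methyl group on C7 and the hydroxyl group on C2 drawn trans across it. The second, `N[C:4](=O)[OH:9]`, is carbamic acid: C4 now bears the amino group, the carbonyl oxygen and the hydroxyl group of O9. Barriers from the minimum at the reactant end of the path, in electronic energy, in the gas phase, on geometries optimised at B3LYP-D3(BJ)/def2-SVP. At B3LYP-D3(BJ)/def2-SVP this step's barrier is 67.1 kcal/mol, at ωB97M-V/def2-TZVP 68.2 kcal/mol: a move by +1.1 kcal/mol. For that change the class's median is +3.6 kcal/mol over 343 steps computed alike; eight of ten lie between +0.9 kcal/mol and +6.6 kcal/mol; this step lies inside that span. What carries over to a next step computed alike is the barrier at B3LYP-D3(BJ)/def2-SVP plus the class's median, with an allowance of 3.0 kcal/mol, as an estimate of the barrier at ωB97M-V/def2-TZVP: in the class itself that held for eight of ten or more of the steps. Two distances for this step: 1.1 kcal/mol between its barriers at B3LYP-D3(BJ)/def2-SVP and at ωB97M-V/def2-TZVP as they stand, 2.5 kcal/mol once the median is added (70.7 kcal/mol): the latter is within the allowance; for this one step adding the median widens the miss. This step is one of the 343 steps counted.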